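Note to self: one azide, two alkynes, one group changed. Start with the drawings. The 4-acetylphenyl member is `N#CC[N:1]=[N+:3]=[N-:2].CC(=O)c1ccc([C:4]#[C:6]C)cc1>>CC(=O)c1ccc(-[c:4]2[n:1](CC#N)[n:3][n:2][c:6]2C)cc1`. The benzyl member is `N#CC[N:1]=[N+:3]=[N-:2].C[C:6]#[C:4]Cc1ccccc1>>C[c:6]1[n:2][n:3][n:1](CC#N)[c:4]1Cc1ccccc1`. The azide in both is `N#CC[N:1]=[N+:3]=[N-:2]`, with a cyanomethyl group on N1. Each alkyne has a methyl group on C6. The group that varies stands on C4, an atom that gains a bond. In `C[C:6]#[C:4]c1ccc(C(C)=O)cc1` the ring of the 4-acetylphenyl group is joined straight to C4, with the acetyl group para to that link. In `C[C:6]#[C:4]Cc1ccccc1` a methylene stands between C4 and the phenyl ring. Two bonds form in each member, N1-C4 and N2-C6, and they close the product ring of five atoms. C4-C6 is a triple bond in each alkyne as drawn and a ring bond in each product.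

The forecaster reasoned that the aryl alkyne would be the better partner for the azide. It reasoned that conjugation with the ring would narrow both frontier gaps with the azide. The forecaster thought the para acetyl group would pull electron density further and add to the aryl effect. The forecaster judged that the saturated carbon would cut the phenyl ring off, so the benzyl alkyne would behave like a dialkyl alkyne. The forecaster expected the 4-acetylphenyl member to have the lower barrier, and it expected a clear gap between the two members.

Unless something else is named, an energy here is an electronic energy at ωB97M-V/def2-TZVP on geometries from B3LYP-D3(BJ)/def2-SVP in the gas phase and a barrier is counted from the complex of the two partners. The blind forecast that the 4-acetylphenyl member would have the lower barrier holds: the barrier in electronic energy above the complex of the two partners at ωB97M-V/def2-TZVP//B3LYP-D3(BJ)/def2-SVP in the gas phase for the benzyl member, 26.0 kcal/mol, is higher than that for the 4-acetylphenyl member, 24.9 kcal/mol. As to the size of the gap, the blind forecast of 3.0 kcal/mol for the gap by which the 4-acetylphenyl member would lie below the other, both barriers taken in electronic energy above the complex of the two partners at ωB97M-V/def2-TZVP//B3LYP-D3(BJ)/def2-SVP in the gas phase, came out 1.9 kcal/mol too large, which counts as a hit. Member against member, the barrier in electronic energy above the complex of the two partners at ωB97M-V/def2-TZVP//B3LYP-D3(BJ)/def2-SVP in the gas phase of the 4-acetylphenyl member lies 1.1 kcal/mol below that of the benzyl member.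

Now the transition states, one bond at a time. By bond order is meant the Wiberg bond order in the IAO basis, at B3LYP-D3(BJ)/def2-SVP. The varied group stands on C4. The bond to look at next is N1-C4, the one that reaches that carbon. N1-C4 at the transition state of the 4-acetylphenyl member, 2.24 Å, is shorter than that bond at the transition state of the benzyl member, 2.28 Å. Then comes the bond at the methyl end of the alkyne. N2-C6 at the transition state of the benzyl member, 2.09 Å, is shorter than that bond at the transition state of the 4-acetylphenyl member, 2.14 Å.

Now each member on its own, beginning with the aryl case. N1-C4 at the transition state of the 4-acetylphenyl member, 2.24 Å, is longer than N2-C6, 2.14 Å. On progress by bond order, N2-C6 and N1-C4 are about equally far along at the transition state of the 4-acetylphenyl member. Then the benzyl case. N2-C6 at the transition state of the benzyl member, 2.09 Å, is shorter than N1-C4, 2.28 Å. Across the pair, the two members are about the same in the share of its change in bond order that N1-C4 has made and the share of its change in bond order that N2-C6 has made, all at the transition state. For the place of the saddle point on the path, the transition state is early in both members. As for where the step ends, the reaction energy in electronic energy between the minima at the two ends of the path at ωB97M-V/def2-TZVP//B3LYP-D3(BJ)/def2-SVP in the gas phase for the benzyl member, -65.0 kcal/mol, and that for the 4-acetylphenyl member, -65.4 kcal/mol, are about the same.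

One last pair of barriers, for my later self to compare. The 4-acetylphenyl member has a 21.4 kcal/mol barrier in electronic energy above the complex of the two partners at B3LYP-D3(BJ)/def2-SVP in the gas phase for the 4-acetylphenyl member. The benzyl member has a 21.5 kcal/mol barrier in electronic energy above the complex of the two partners at B3LYP-D3(BJ)/def2-SVP in the gas phase for the benzyl member.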